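Each of the three nitrogens in `C/[N:6]=[N+:2](\C)[N-:1]C` carries a methyl group: N6, N2 and N1 stand in a row, with the formal plus on N2 and the formal minus on N1. Ethylene, `[CH2:3]=[CH2:4]`, has nothing but hydrogens on C3 and C4. N6-C3 and N1-C4 are the two new bonds, and they close the five-membered ring of `C[N:6]1[CH2:3][CH2:4][N:1](C)[N:2]1C`. N6-N2 drops to a single bond, and C3-C4 drops to a single bond.

From these structures the forecaster reasoned that the nitrogen chain would feed electrons from its high-lying filled orbital into the empty pi orbital of ethylene. It thought that this interaction should be reasonably strong for a chain with nitrogen ends. The three methyl groups were expected to nudge the barrier up. Bending the chain should cost a moderate amount of energy. The forecaster reasoned that swapping two pi bonds for two new carbon-nitrogen sigma bonds should pay well. It argued that lone pairs on three neighbouring nitrogens should weaken the nitrogen-nitrogen single bonds of the ring. Losing the charge delocalisation of the starting molecule would be a further price. The forecaster concluded that the reaction should still run clearly downhill.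

To put figures on all this, barriers are counted from the separated molecules; unless something else is named they are given in electronic energy, in the gas phase, at ωB97M-V/def2-TZVP//B3LYP-D3(BJ)/def2-SVP. The saddle point, with the reacting atoms in a ring of five atoms, stands at a barrier of 18.3 kcal/mol in electronic energy above the separated molecules at ωB97M-V/def2-TZVP//B3LYP-D3(BJ)/def2-SVP in the gas phase. The blind forecast of 13.0 kcal/mol for the barrier in electronic energy above the separated molecules at ωB97M-V/def2-TZVP//B3LYP-D3(BJ)/def2-SVP in the gas phase was 5.3 kcal/mol too low. Across the whole step the calculation finds a reaction energy of -35.4 kcal/mol in electronic energy between the separate, relaxed molecules of the two sides at ωB97M-V/def2-TZVP//B3LYP-D3(BJ)/def2-SVP in the gas phase. The blind forecast of -38.0 kcal/mol for the reaction energy in electronic energy between the separate, relaxed molecules of the two sides at ωB97M-V/def2-TZVP//B3LYP-D3(BJ)/def2-SVP in the gas phase was 2.6 kcal/mol too low.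

I want to see the same saddle point in other kinds of energy. The zero-point correction leads to a barrier of 20.3 kcal/mol in electronic energy with zero-point energy above the separated molecules at ωB97M-V/def2-TZVP//B3LYP-D3(BJ)/def2-SVP in the gas phase. The enthalpy of activation is the heat content of the saddle point minus that of the separated molecules, with vibrations and thermal motion included. That kind of energy stands at a barrier of 19.2 kcal/mol in enthalpy above the separated molecules at ωB97M-V/def2-TZVP//B3LYP-D3(BJ)/def2-SVP in the gas phase. Free energy brings a barrier of 31.8 kcal/mol in free energy (harmonic, 1 atm) above the separated molecules at ωB97M-V/def2-TZVP//B3LYP-D3(BJ)/def2-SVP in the gas phase. With the low modes treated after Grimme, the figure is a barrier of 31.8 kcal/mol in free energy (low modes after Grimme, 1 atm) above the separated molecules at ωB97M-V/def2-TZVP//B3LYP-D3(BJ)/def2-SVP in the gas phase. The other standard state comes with a barrier of 29.9 kcal/mol in free energy (harmonic, 1 M) above the separated molecules at ωB97M-V/def2-TZVP//B3LYP-D3(BJ)/def2-SVP in the gas phase. The low-mode treatment on that standard state stands at a barrier of 29.9 kcal/mol in free energy (low modes after Grimme, 1 M) above the separated molecules at ωB97M-V/def2-TZVP//B3LYP-D3(BJ)/def2-SVP in the gas phase.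

Last comes the choice of method. On the geometries optimised at B3LYP-D3(BJ)/def2-SVP, the saddle point's and those of the minima on both sides, the barrier in electronic energy above the separated molecules in the gas phase comes to 14.2 kcal/mol at B3LYP-D3(BJ)/def2-SVP, 20.6 kcal/mol at B3LYP/6-31G(d), 13.2 kcal/mol at B3LYP-D3(BJ)/6-31G(d), 15.7 kcal/mol at M06-2X/6-311+G(d,p) and 18.3 kcal/mol at ωB97M-V/def2-TZVP. Set against B3LYP-D3(BJ)/def2-SVP, B3LYP/6-31G(d)//B3LYP-D3(BJ)/def2-SVP raises the barrier, counted from the separated molecules, by 6.4 kcal/mol, both in electronic energy in the gas phase. Likewise, set against B3LYP-D3(BJ)/def2-SVP, M06-2X/6-311+G(d,p)//B3LYP-D3(BJ)/def2-SVP raises the barrier, counted from the separated molecules, by 1.5 kcal/mol, both in electronic energy in the gas phase.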